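Notes to self, on what "the barrier" means for one saddle point. The step: `COC(=O)[CH:7]=[N+:9]=[N-:2].C[N:6]=[CH2:3]>>COC(=O)[C@@H:7]1[N:9]=[N:2][N:6](C)[CH2:3]1`. C7 carries the ester group and one hydrogen. It is bonded to N9, the central nitrogen of the diazo unit, which has a formal plus charge; N2, at the end of that unit, has the formal minus charge. On the other partner, N6 carries a methyl group and C3 is a methylene end. As drawn, from left to right, this step is a 1,3-dipolar cycloaddition of a diazo compound to an imine. Two bonds form, C7-C3 and N2-N6. C7-N9 drops to a single bond, and C3-N6 drops to a single bond. The ring in the product, as drawn, has five atoms: C7, N9, N2, N6 and C3, with the ester group on C7 and the methyl group on N6.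

Now the open part. How high is the climb to this saddle point? Which number do I mean when I write that down? How far does it move when the structures stay and only the energy method changes? And how far when a continuum solvent comes in?

One convention first, for later me: energies are given in electronic energy at ωB97M-V/def2-TZVP//B3LYP-D3(BJ)/def2-SVP in the gas phase, unless something else is named, and a barrier is counted from the separated molecules. For this saddle point the calculation gives a barrier of 21.7 kcal/mol in electronic energy above the separated molecules at ωB97M-V/def2-TZVP//B3LYP-D3(BJ)/def2-SVP in the gas phase.

Now swap the energy method on the same structures. With the saddle point and the minima on both sides kept as optimised at B3LYP-D3(BJ)/def2-SVP, the barrier in electronic energy above the separated molecules in the gas phase comes to 18.2 kcal/mol at B3LYP-D3(BJ)/def2-SVP, 22.7 kcal/mol at B3LYP/6-31G(d), 19.2 kcal/mol at M06-2X/6-31G(d), 23.6 kcal/mol at ωB97X-D/def2-TZVP and 21.7 kcal/mol at ωB97M-V/def2-TZVP. Two of those entries get a line each. For one of them, going from B3LYP-D3(BJ)/def2-SVP to B3LYP/6-31G(d)//B3LYP-D3(BJ)/def2-SVP, in electronic energy in the gas phase, raises the barrier, counted from the separated molecules, by 4.5 kcal/mol. For another, going from B3LYP-D3(BJ)/def2-SVP to ωB97X-D/def2-TZVP//B3LYP-D3(BJ)/def2-SVP, in electronic energy in the gas phase, raises the barrier, counted from the separated molecules, by 5.4 kcal/mol.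

Solvent comes last. Start with one solvent and its two models: going from the gas phase to a conductor-like polarizable continuum model of acetonitrile at B3LYP-D3(BJ)/def2-SVP, in electronic energy, moves the barrier, counted from the separated molecules, by 0.5 kcal/mol, which counts as about the same, and going from the gas phase to the SMD (solvation model based on density) continuum model of acetonitrile at B3LYP-D3(BJ)/def2-SVP, in electronic energy, moves the barrier, counted from the separated molecules, by 1.0 kcal/mol, which counts as about the same. Then the second solvent, again with both models: going from the gas phase to a conductor-like polarizable continuum model of toluene at B3LYP-D3(BJ)/def2-SVP, in electronic energy, moves the barrier, counted from the separated molecules, by 0.3 kcal/mol, which counts as about the same, and going from the gas phase to the SMD (solvation model based on density) continuum model of toluene at B3LYP-D3(BJ)/def2-SVP, in electronic energy, moves the barrier, counted from the separated molecules, by 0.5 kcal/mol, which counts as about the same.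

Where does the step lead? The step shows a reaction energy of -15.4 kcal/mol in electronic energy between the minima at the two ends of the path at B3LYP-D3(BJ)/def2-SVP in the gas phase. The path has a reaction energy of -19.5 kcal/mol in electronic energy between the minima at the two ends of the path at ωB97M-V/def2-TZVP//B3LYP-D3(BJ)/def2-SVP in the gas phase.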